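How far does the barrier of this step shift between the two kinds of calculation, and what do I allow for on a next step of its class?

Start with the groups on and next to the reacting atoms in the reaction as drawn, `CC1(C)[C:4](=O)[C:5]1(C)/[N:6]=[N:2]/C>>CC1(C)[C:4](=O)[N:2](C)[N:6]=[C:5]1C`. A class means here the same pattern of bonds that form, break or change their order, between the same elements; its members are steps of two public data sets, computed anew.

The reactant is a cyclopropanone: a three-membered ring of carbon atoms made up of the carbonyl carbon C4, the ring carbon C5 and a third ring carbon that has no label. This third carbon carries two methyl groups and is bonded to both C4 and C5. C4 bears the carbonyl oxygen and has no other substituent beyond its two ring bonds. C5 carries a methyl group and an azo group. In that azo group, N6 is the nitrogen bonded to C5, and it is joined by a double bond to N2, which carries a methyl group. None of the four atoms C4, C5, N6 and N2 bears a hydrogen.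

Four bonds change, all among these four atoms. The new bond N2-C4 forms, joining the methyl-bearing nitrogen to the carbonyl carbon. C4-C5 breaks, and this opens the three-membered ring between the carbonyl carbon and the carbon that bears the azo group. C5-N6 rises to a double bond, and N2-N6 drops to a single bond. All four changes belong to the same step, and at the saddle point N2, N6, C5 and C4 form a ring of four atoms.

The product holds a new five-membered ring, in which the carbonyl carbon C4 is now bonded to N2, and N2 still bears its methyl group, while C5 bears its methyl group and a double bond to N6.

Both barriers are electronic energies in the gas phase, counted from the minimum at the reactant end of the path, on geometries from B3LYP-D3(BJ)/def2-SVP. The barrier of this step: 15.5 kcal/mol at B3LYP/def2-SVP; 15.0 kcal/mol at B3LYP-D3(BJ)/def2-SVP; the move, -0.5 kcal/mol. In its class, 30 steps computed alike, the same change comes to -0.5 kcal/mol in the median and to between -1.1 kcal/mol and +0.3 kcal/mol in eight of ten: this step lies inside that span. Between B3LYP/def2-SVP and B3LYP-D3(BJ)/def2-SVP the class's median move is small, -0.5 kcal/mol: on a next step of this class computed alike it is the allowance that counts: 0.8 kcal/mol around the barrier at B3LYP/def2-SVP with the median added, as in eight of ten or more of these steps. For this step too the sum came within the allowance: 15.0 kcal/mol, 0.0 kcal/mol from its barrier at B3LYP-D3(BJ)/def2-SVP; without the median added the miss is 0.5 kcal/mol; this step is itself among the 30 steps counted.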